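Which bonds change in `CC(C)(C)[C@:2]1(C)[CH:7]=[CH:4][CH2:5]1>>CC(C)(C)/[C:2](C)=[CH:7]/[CH:4]=[CH2:5]`, and how high is the barrier?

The step drawn here, read from left to right, is an electrocyclic ring opening of a cyclobutene.

Start with the bonds, one at a time. C2-C5 breaks, and this is the one bond of the drawing that is lost. C2-C7 rises to a double bond. C4-C5 rises to a double bond. C7-C4 drops to a single bond. No pair of atoms that stands apart in the reactant becomes bonded in the product. Three bonds change their order, and the fourth change is the break.

Now look at what carries these bonds. The reactant is a cyclobutene, with a four-membered ring that holds one double bond. The ring runs C2, C7, C4, C5 and back to C2. C7 and C4 are the two carbons of the ring double bond, and each bears one hydrogen. C5 is a methylene carbon with two hydrogens. C2 is a quaternary carbon: beyond its ring neighbours C7 and C5, it bears a methyl group and a tert-butyl group. These four different substituents make C2 a stereocentre, and the drawing gives it a defined configuration. The tert-butyl group is attached through its own quaternary carbon, which carries three methyl groups and has no bond on the list of changes.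

The product is an open-chain diene, and the ring and the stereocentre are gone. What is new is the pair of double bonds, C2-C7 and C4-C5, with C5 as a methylene end. Across C2-C7 the drawing fixes the geometry: the methyl group on C2 stands on the same side as C4, and the tert-butyl group stands on the opposite side.

In this class one molecule passes through the saddle point; level, geometries and harmonic frequencies: B3LYP-D3(BJ)/def2-SVP, gas phase; both barriers count from the reactant at its lowest located minimum. Added here is the change in zero-point energy, the energy that a molecule's vibrations keep even at absolute zero. A correction of -1.7 kcal/mol leads from 35.4 kcal/mol in electronic energy to 33.7 kcal/mol with zero-point energy. In the 208 reactions counted for this class the median correction is -1.8 kcal/mol, four in five from -2.1 kcal/mol to -1.6 kcal/mol. What to try on a further reaction of the class: take off 1.8 kcal/mol, allow a margin of 0.3 kcal/mol; at least four cases in five stayed inside that. 35.4 kcal/mol less 1.8 kcal/mol leaves 33.6 kcal/mol; computed: 33.7 kcal/mol; the gap, 0.1 kcal/mol, lies inside the margin.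

How often such an estimate holds was counted on some computed cases of the class; for further cases it may hold less often.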